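The reactant `C=C(Cc1ccccc1)/[CH:1]=[CH:4]\[CH:5]=[CH:6]/[CH3:9]` is an open chain with three conjugated double bonds. A methyl group, C9, sits on C6 at one end of the reacting stretch. At the other end, C1 carries one hydrogen and a branched alkenyl substituent: a carbon that bears a methylene end and a benzyl group. C4 and C5 lie between these two ends, and each carries one hydrogen and no substituent. Both double bonds of the stretch are drawn cis.

What does the step connect? As drawn, it is `C=C(Cc1ccccc1)/[CH:1]=[CH:4]\[CH:5]=[CH:6]/[CH3:9]>>C=C(Cc1ccccc1)[CH2:1]/[CH:4]=[CH:5]\[CH:6]=[CH2:9]`.

As drawn, from left to right, this step is a [1,5]-sigmatropic hydrogen shift.

Which atom gives up a hydrogen, and which atom takes it? H9 starts on C9, as one of the three hydrogens of the methyl group. In the product `C=C(Cc1ccccc1)[CH2:1]/[CH:4]=[CH:5]\[CH:6]=[CH2:9]`, it stands on C1. H9-C9 breaks. H9-C1 forms. No other bond on the list of this step is made or lost outright.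

What happens along the carbon chain? The five atoms C1, C4, C5, C6 and C9 stay joined in the same order, and only their bond orders change. C9-C6 rises to a double bond. C5-C4 rises to a double bond. C6-C5 drops to a single bond. C4-C1 drops to a single bond.

What do the reacting atoms bear in the product? C9 is now a methylene end on C6. C4, C5, C6 and C9 make up a conjugated diene, with its inner double bond drawn cis. C1 now carries two hydrogens, the former H9 and the one that it already had. It stands as a saturated carbon between the diene and the branched alkenyl carbon.

What stays as it was? The substituent on C1 keeps its own double bond, its methylene end and its benzyl group, all drawn alike on both sides of the step. None of their bonds stands among those that change.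

How far a bond has come means the share that it has made of its change in Wiberg bond order between the path's two ends; energies are electronic, at B3LYP-D3(BJ)/def2-SVP, in the gas phase, counted from the minimum at the reactant end of the path. 34.1 kcal/mol is the barrier, +3.0 kcal/mol the reaction energy. The saddle point in numbers: H9-C1 1.47 Å (bond order 0.44) and H9-C9 1.43 Å (bond order 0.46). 49%: so far, on the mean, the two forming and breaking bonds have come at the saddle point; over 508 steps of the class, computed alike, the median is 49%, and the middle eight tenths run from 47% to 51%: this step lies inside that span. Halved at the median of their reaction energies, -3.4 kcal/mol, these steps show a median of 49% at the saddle points of the half with the lower reaction energies and of 50% in the other half: within a point of each other: in this class the two halves do not part; this step is of the half with the higher reaction energies. Three classes, computed alike and ordered by their median reaction energies, each with that median and, behind it, the median of how far the bonds have come at its saddle points: 1,461 steps of the kind a 1,3-dipolar cycloaddition of a nitrile oxide to an alkene: -34.6 kcal/mol, 26%; 43 steps of the kind a 4 pi electrocyclic ring closure of a pentadienyl cation: -19.5 kcal/mol, 29%; this step's own class, 508 steps: -3.4 kcal/mol, 49%. A next step of this step's class has 2 points to allow for around the class's median: eight of ten or more of its steps keep within that. At the more reliable ωB97M-V/def2-TZVP the median reaction energy for the 1,3-dipolar cycloaddition of a nitrile oxide to an alkene would be about -45 kcal/mol in place of -34.6 kcal/mol.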